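The question is which bonds change in `Fc1ccc([C:2]2=[CH:9][CH:5]=[CH:4][C@H:7]2[SiH3:1])cc1>>Fc1ccc([C:2]2=[CH:7][C@H:4]([SiH3:1])[CH:5]=[CH:9]2)cc1` and how high the barrier of this step is.

Si1-C4 forms and Si1-C7 breaks: these are the two sigma bonds at stake, and both belong to silicon. The drawn reactant is a five-membered carbon ring with the atoms C2, C9, C5, C4 and C7 in that order. C2 and C9 share one double bond, C5 and C4 share the other, and C7 is the one saturated ring carbon, bearing the silyl group and a hydrogen. C2 carries the fluorophenyl group. C7 is bonded to C2 and to C4, so the new carbon partner of silicon is a direct ring neighbour of the old one. Silicon keeps its three hydrogens, every ring hydrogen stays on its carbon, and the fluorophenyl group stays on C2: the silyl group is the one group that changes carbon.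

With silicon moved from C7 to C4, the double bonds of the ring have to be redrawn. C7-C2 rises to a double bond and C5-C9 rises to a double bond, while C4-C5 drops to a single bond and C9-C2 drops to a single bond. The ring therefore keeps its five carbons and its two double bonds, and C4 takes over as the saturated carbon, bearing silicon and a hydrogen. In the reactant the silyl group stands on a carbon bonded to C2; in the product it stands on a carbon with no bond to C2. The step is thus a shift of the silyl group by one ring position, and reactant and product are isomers. What remains is the height of the saddle point on this path.

Energies are electronic, at B3LYP-D3(BJ)/def2-SVP; the barrier is counted from the minimum at the reactant end of the path; each number in a solvent rests on single points at the gas-phase geometries and is set against the gas phase; 0.5 kcal/mol or less counts as about the same. The calculation gives this silyl shift a barrier of 14.7 kcal/mol in the gas phase. With the conductor-like model, acetonitrile lowers the barrier by 0.2 kcal/mol; toluene lowers it by 0.1 kcal/mol: both count as about the same as in the gas phase. With SMD, acetonitrile lowers the barrier by 0.2 kcal/mol; toluene lowers it by 0.1 kcal/mol: both count as about the same as in the gas phase. For each solvent the two continuum models, the conductor-like one and SMD, give barriers within 0.5 kcal/mol of each other. The charges are IAO charges. The labelled atoms are Si1, the silicon of the silyl group, and the ring carbons C2, C4, C5, C7 and C9; at them Si1-C4 forms, Si1-C7 breaks, C7-C2 rises to a double bond, C5-C9 rises to a double bond, C4-C5 drops to a single bond and C9-C2 drops to a single bond. Signs aside, the labelled atoms bear about as much charge at the transition state as at the reactant end of the path. In every 100 steps computed alike whose labelled atoms bear about as much charge, signs aside, at the transition state, acetonitrile in the conductor-like model lowers the barrier in 51, raises it in 16 and leaves it about the same in 33: this step belongs to the 33 with about the same barrier; in SMD acetonitrile leaves this step's barrier about the same.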